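Student: When `O=[C:6]1[C@H:1]2[CH:11]=[CH:4][C@@:3](c3ccccc3)([O:8]1)[CH:5]=[C:2]2CO>>O=[C:6]=[O:8].OC[c:2]1[cH:1][cH:11][cH:4][c:3](-c2ccccc2)[cH:5]1` is read from left to right, do C1-C6 and C3-O8 have to break, and which bonds change on the product side?

Tutor: C1-C6 and C3-O8 are the two bonds that break. The step drawn here, read from left to right, is a retro-Diels-Alder loss of carbon dioxide from the bicyclic adduct of a 2-pyrone and an alkyne.

The reactant, `O=[C:6]1[O:8][C@:3]2(c3ccccc3)[CH:4]=[CH:11][C@H:1]1[C:2](CO)=[CH:5]2`, is a bicyclic lactone. Its bridgehead carbons are C1 and C3, and three bridges of two atoms each run between them: C6 with O8, C11 with C4, and C2 with C5. C6 carries the carbonyl oxygen of the lactone, C1 carries a hydrogen, C3 carries a phenyl group, and C2 carries a hydroxymethyl group. With C1-C6 and C3-O8 gone, the whole bridge of C6 and O8 leaves as carbon dioxide, `O=[C:6]=[O:8]`, and C6-O8 rises to a double bond in that molecule. The other product, `OC[c:2]1[cH:1][cH:11][cH:4][c:3](-c2ccccc2)[cH:5]1`, is a biphenyl with a hydroxymethyl group, which stands on C2, meta to the phenyl group on C3. Its benzene ring is built from the two remaining bridges and the two bridgehead carbons. In that ring, C1-C11, C1-C2, C4-C3 and C3-C5 gain double-bond character, and C11-C4 and C2-C5, drawn as double bonds in the reactant, are now ring bonds of the benzene.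

Each reaction energy is the difference between the separate, relaxed molecules of the two sides: what the product side has, less what the reactant side has; throughout this class one molecule becomes two; geometries, harmonic frequencies and energies are all computed at B3LYP-D3(BJ)/def2-SVP in the gas phase. A correction of -1.5 kcal/mol leads from this step's reaction energy of -48.2 kcal/mol in electronic energy to -49.7 kcal/mol with zero-point energy. Zero-point energy is what vibrations hold even at absolute zero; where one molecule splits, some of its vibrations turn into translation and rotation of the two parts, which takes from the product side's zero-point energy. Over 8,144 computed steps of every class in which one molecule becomes two (up to 24 non-hydrogen atoms), around a median of -3.8 kcal/mol, four in five of the corrections lie from -5.0 kcal/mol to -2.4 kcal/mol; for any such step of a class not counted here: take 3.8 kcal/mol off its electronic reaction energy; margin 1.4 kcal/mol. Set apart as this class, 367 counted steps show a median correction of -2.1 kcal/mol, with -2.4 kcal/mol to -1.6 kcal/mol for four in five; the step told here stands over that range. On a further step of the class the estimate of the reaction energy with zero-point energy is its electronic reaction energy less 2.1 kcal/mol, give or take 0.5 kcal/mol (how far that range reaches from its median); such a margin covers the correction alone and says nothing of how accurate either reaction energy is. On this step, by the count of molecules alone, -48.2 kcal/mol less 3.8 kcal/mol gives -52.0 kcal/mol, 2.3 kcal/mol from the computed -49.7 kcal/mol: outside the count's margin of 1.4 kcal/mol. Worked with the class's median, -48.2 kcal/mol less 2.1 kcal/mol comes to -50.3 kcal/mol, 0.6 kcal/mol from the computed -49.7 kcal/mol, outside the class's margin of 0.5 kcal/mol; the nearer estimate is the class's.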